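`[cH:4]1[cH:2][n:11][n:6][cH:3][n:7]1.C[C:1](C=O)=[CH2:10]`

Both reactions start from the same six-membered ring with three nitrogens, `c1cnncn1`, and both bring to it an alkene whose C1 carries a methyl group and whose C10 is a bare methylene end. For the formyl member the step is drawn as `[cH:4]1[cH:2][n:11][n:6][cH:3][n:7]1.C[C:1](C=O)=[CH2:10]>>C[C@@:1]1(C=O)[C@H:2]2[CH:4]=[N:7][C@H:3]([N:6]=[N:11]2)[CH2:10]1`. C2-C1 forms, and C3-C10 forms. C1-C10 drops to a single bond, and N11-N6 rises to a double bond. C2 and C3 stand opposite each other in the ring, and the new bridge between them runs through C1 and C10.

One thing differs: the second substituent on C1. In `[CH2:10]=[C:1](C)C=O` it is a formyl group, in `[CH2:10]=[C:1](C)CO` a hydroxymethyl group. The varied group is attached directly to C1, and C1 is an atom that gains a bond in the step.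

What does this swap do to the barrier? Barriers are counted from the separated molecules; unless something else is named they are given in electronic energy, in the gas phase, at ωB97M-V/def2-TZVP//B3LYP-D3(BJ)/def2-SVP. For this pair, going from the formyl member to the hydroxymethyl member lowers the barrier in electronic energy above the separated molecules at ωB97M-V/def2-TZVP//B3LYP-D3(BJ)/def2-SVP in the gas phase by 1.8 kcal/mol, from 19.8 kcal/mol to 18.0 kcal/mol.

Now the transition states. Bond orders are Wiberg bond orders in the IAO basis, at B3LYP-D3(BJ)/def2-SVP. The varied group sits on C1, at one end of C2-C1, and the question for this bond is how far it has come in each member. The same question goes to C3-C10, at the methylene end of the alkene. The two members are about the same in the mean share of their change in bond order that the two forming bonds have made, the share of its change in bond order that C2-C1 has made and the share of its change in bond order that C3-C10 has made, all at the transition state.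

Where on the path does each transition state stand? The transition state is central in both members.

How evenly do the two new bonds develop in each member? The synchronicity at the transition state of the formyl member, 0.82, is smaller than that at the transition state of the hydroxymethyl member, 0.88.

Where does each step end? Both products hold the same bridged skeleton and differ only in the group on C1. The reaction energy in electronic energy between the separate, relaxed molecules of the two sides at ωB97M-V/def2-TZVP//B3LYP-D3(BJ)/def2-SVP in the gas phase for the hydroxymethyl member, -19.4 kcal/mol, is lower than that for the formyl member, -14.0 kcal/mol.

What do the two barriers look like at the method used for the geometries? The barrier in electronic energy above the separated molecules at B3LYP-D3(BJ)/def2-SVP in the gas phase for the formyl member, 16.5 kcal/mol, is higher than that for the hydroxymethyl member, 13.4 kcal/mol.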